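The two bonds to be made in `C[C:7]#[N+:5][CH2-:8].NC(=O)[CH:1]=[CH2:2]>>C[C:7]1=[N:5][CH2:8][CH2:2][C@@H:1]1C(N)=O` are C7-C1 and C8-C2, and none has to be broken outright. C1-C2 drops to a single bond in the same step. C8-N5 is drawn single on both sides of the arrow. No hydrogen changes its atom.

The partner that carries C7 is a nitrile ylide, a chain of C7, N5 and C8 with a methyl group on C7. It is drawn with a carbon-nitrogen triple bond at the methyl-bearing end, a formal plus charge on N5 and a formal minus charge on C8, which is a methylene end. The other partner is acrylamide, whose C1 carries the primary amide group and shares a double bond with C2, a methylene end as well. The pairing as drawn joins the two substituted carbons to each other and the two methylene ends to each other. C7, with its methyl group, meets C1, with its amide group, and C8 meets C2.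

The ring of the product has five atoms as drawn. Read round, it runs C7, N5, C8, C2, C1, and C1 is joined back to C7. The product is drawn as a cyclic imine, with its carbon-nitrogen double bond at the methyl-bearing carbon and neither formal charge left on N5 or C8. C8 and C2 stand as neighbouring methylene groups in that ring, and C1 is the one stereocentre drawn. Neither the methyl group nor the amide group takes part in the bond changes as drawn. In the transition state, the amide carbonyl group is s-trans to the reacting C1-C2 double bond. The open question is the height of the barrier at this saddle point.

Each number in a solvent rests on single points at the gas-phase geometries, in electronic energy at B3LYP-D3(BJ)/def2-SVP, and is set against the gas phase; the barrier is counted from the complex of the two partners; up to 0.5 kcal/mol counts as about the same. For this step the calculation gives a barrier of 3.0 kcal/mol in the gas phase. Acetonitrile raises the barrier by 0.5 kcal/mol in the conductor-like model and raises it by 1.1 kcal/mol in SMD: the first counts as about the same as in the gas phase. Toluene raises the barrier by 0.2 kcal/mol in the conductor-like model and raises it by 0.5 kcal/mol in SMD: both count as about the same as in the gas phase. Between the two solvents in the conductor-like model the barrier differs by 0.3 kcal/mol, which counts as about the same.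

Charges are IAO charges. The labelled atoms are C7, N5 and C8 of the nitrile ylide and C1 and C2 of acrylamide as drawn, and at them C7-C1 and C8-C2 form while C1-C2 drops to a single bond. The labelled atoms bear 0.13 e more charge, whatever its sign, at the transition state than at the reactant end of the path. Take 100 steps computed alike whose labelled atoms bear over 0.10 e more charge, signs aside, at the transition state: acetonitrile in the conductor-like model lowers the barrier in 64 of them, leaves it about the same in 21 and raises it in 15; this step is among the 21 with about the same barrier; in SMD acetonitrile raises this step's barrier.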